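I start with what the forecaster could see. It had the drawn structures, the list of bonds that change, the method and the medium. It had no energy, no length, no bond order from any calculation.

The reactant is `O[C@H:4]1[CH:9]=[CH:2][O:5]1`, a ring of four atoms as drawn. I walk round it. C4 carries a hydroxyl group and is joined to O5 and to C9. O5 is joined to C2. C2 and C9 share the double bond. The products are `[O:5]=[CH:4]O` and `[CH:2]#[CH:9]`. I read off what must happen. C4-C9 breaks. C2-O5 breaks. C4-O5 rises to a double bond. C2-C9 goes from a double bond to a triple one. The whole step, with labels, is `O[C@@H:4]1[O:5][CH:2]=[CH:9]1>>O[CH:4]=[O:5].[CH:2]#[CH:9]`.

Now the forecast. The forecaster reasoned that two ring bonds cleaving in one step would find no easy symmetric route. It expected an uneven transition state for that reason, and it expected a high barrier. The forecaster thought that the opening of the small ring and the strong carbonyl group growing at C4 should keep the barrier from becoming enormous.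

Which bond would go further? The forecaster argued that a stretching C4-C9 would leave C4 as a cation-like centre supported by lone pairs on its two oxygen neighbours. It thought the negative or radical character left on C9 would be tolerable. Stretching C2-O5 was expected to be much worse, since the forecaster pictured a vinylic cation at C2 and an alkoxide at O5. So it guessed C4-C9 to be clearly stretched at the saddle point, and it guessed C2-O5 to be stretched too but to a smaller extent.

On position, the forecaster judged that the energy change of the step should be close to nothing or mildly favourable. It therefore expected a transition state near the middle of the path.

Now I go through the calculation, item by item. I take geometry to begin with. The ring bond from C4 to the alkene carbon starts as C4-C9 at 1.52 Å at the reactant end of the path. At the saddle point the optimised structure has C4-C9 at 2.52 Å at the transition state. The forecast of 2.15 Å for C4-C9 was 0.37 Å too short.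

Next the carbon-oxygen ring bond. It begins as C2-O5 at 1.37 Å at the reactant end of the path. The saddle point shows C2-O5 at 1.52 Å at the transition state. For this distance, the forecast of 1.85 Å for C2-O5 was 0.33 Å too long.

Lengths are one measure. I want bond orders as well. A convention comes in here: the charges are IAO charges and the bond orders are of Wiberg's kind, in the IAO basis, at B3LYP-D3(BJ)/def2-SVP. By that count, C4-C9 has covered 78% of the way to its product bond order at the transition state. For the other breaking bond, C2-O5 has covered 33% of the way to its product bond order. I also note C4-O5 with a bond order of 1.38 and C2-C9 with a bond order of 2.05.

Where on the path does that put the saddle point? I take the mean: on average the two breaking bonds stand at 55% of their change in bond order. As to position, the blind forecast that the transition state would be central holds: the transition state is central.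

One question is left. How high is the climb? I fix the terms once: what follows is electronic energy at M06-2X/def2-TZVP on geometries from B3LYP-D3(BJ)/def2-SVP in the gas phase wherever nothing else is named, with each barrier counted from the minimum at the reactant end of the path. The two ends of the path are separated by a -0.4 kcal/mol reaction energy in electronic energy between the minima at the two ends of the path at M06-2X/def2-TZVP//B3LYP-D3(BJ)/def2-SVP in the gas phase. Between them the calculation finds a 56.9 kcal/mol barrier in electronic energy above the minimum at the reactant end of the path at M06-2X/def2-TZVP//B3LYP-D3(BJ)/def2-SVP in the gas phase. On the height, the blind forecast of 48.0 kcal/mol for the barrier in electronic energy above the minimum at the reactant end of the path at M06-2X/def2-TZVP//B3LYP-D3(BJ)/def2-SVP in the gas phase was 8.9 kcal/mol too low.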